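`C1CC[S:9]C1.Fc1cc(F)cc([C:1](=[O:8])[O:6][OH:5])c1`

Two methylene groups flank sulfur S9 in the ring of the sulfide, and on the other partner the peroxy oxygen O5 carries H5 and is tied to O6, which sits on the carbonyl carbon C1 next to a benzene ring with two fluorines: `C1CC[S:9]C1.Fc1cc(F)cc([C:1](=[O:8])[O:6][OH:5])c1>>C1CC[S:9](=[O:5])C1.Fc1cc(F)cc([C:1]([OH:8])=[O:6])c1`.

The step drawn here, read from left to right, is an oxidation of a sulfide or thiophene at sulfur by a peracid.

Reading across the arrow the way a bench chemist does, I count the bonds. Two bonds form, S9-O5 and H5-O8, and two break, O5-H5 and O5-O6. So O5 ends up on sulfur, while H5 ends up on the carbonyl oxygen O8. At C1 the drawing swaps its double bond: C1-O8 drops to a single bond and O6-C1 rises to a double bond. The peracid leaves as the carboxylic acid `O=C(O)c1cc(F)cc(F)c1`, and the sulfide leaves as `O=S1CCCC1`, with its ring intact.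

All of this passes through one saddle point. How high does it stand, and how many different figures can honestly be quoted for that one structure? When I read a computed barrier, I want to know which figure I am holding.

Unless something else is named, an energy here is an electronic energy at ωB97M-V/def2-TZVP on geometries from B3LYP-D3(BJ)/def2-SVP in the gas phase, and a barrier is counted from the separated molecules. The calculation finds a barrier in electronic energy above the separated molecules at ωB97M-V/def2-TZVP//B3LYP-D3(BJ)/def2-SVP in the gas phase that comes to 11.0 kcal/mol.

Zero-point energy is the first correction, and going from electronic energy to electronic energy with zero-point energy at B3LYP-D3(BJ)/def2-SVP in the gas phase moves the barrier, counted from the separated molecules, by 0.2 kcal/mol, which counts as about the same. Enthalpy is the next one on my list, and the calculation has a barrier in enthalpy above the separated molecules at ωB97M-V/def2-TZVP//B3LYP-D3(BJ)/def2-SVP in the gas phase that comes to 11.0 kcal/mol. Free energy is what I turn to now, and here the step carries a barrier in free energy (harmonic, 1 atm) above the separated molecules at ωB97M-V/def2-TZVP//B3LYP-D3(BJ)/def2-SVP in the gas phase that comes to 20.8 kcal/mol. Going from electronic energy to free energy (harmonic, 1 atm) at B3LYP-D3(BJ)/def2-SVP in the gas phase raises the barrier, counted from the separated molecules, by 9.7 kcal/mol.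

The harmonic treatment is one way of getting that free energy. Grimme's treatment of low modes gives each vibration an entropy lying between that of a harmonic oscillator and that of a free rotor, closer to the rotor the softer the vibration, while zero-point energy and enthalpy stay harmonic. Treated that way, the step shows a barrier in free energy (low modes after Grimme, 1 atm) above the separated molecules at ωB97M-V/def2-TZVP//B3LYP-D3(BJ)/def2-SVP in the gas phase that comes to 23.1 kcal/mol.

One choice remains, the standard state, and both treatments of the vibrations have a figure for it. The harmonic route gives a barrier in free energy (harmonic, 1 M) above the separated molecules at ωB97M-V/def2-TZVP//B3LYP-D3(BJ)/def2-SVP in the gas phase that comes to 18.9 kcal/mol. The route with low modes after Grimme gives a barrier in free energy (low modes after Grimme, 1 M) above the separated molecules at ωB97M-V/def2-TZVP//B3LYP-D3(BJ)/def2-SVP in the gas phase that comes to 21.2 kcal/mol.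

Where does the step lead, once past the saddle point? The path ends with a reaction energy of -54.6 kcal/mol in electronic energy between the minima at the two ends of the path at ωB97M-V/def2-TZVP//B3LYP-D3(BJ)/def2-SVP in the gas phase. The geometry level alone shows a reaction energy of -43.3 kcal/mol in electronic energy between the minima at the two ends of the path at B3LYP-D3(BJ)/def2-SVP in the gas phase.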